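I start at the reactant, with every bond still as drawn. The molecule is `O[C:8]1=[CH:7][CH2:9][O:5]1`. I read off the ring: O5, C8, C7, C9, and back to O5. That is a ring of four atoms. C8 bears a hydroxyl group and is joined to C7 by a double bond. C9 is a methylene group between C7 and O5.

Now the other end. The products are `[O:5]=[CH2:9]` and `O[C:8]#[CH:7]`. I compare the two sides, bond by bond. C9-C7 breaks. C8-O5 breaks. These are opposite sides of the ring, so the ring falls into two fragments. The two remaining ring bonds stay, each inside one fragment. C9-O5 rises to a double bond. C8-C7 goes from a double bond as drawn to a triple bond as drawn. The hydroxyl group stays on C8 throughout.

Four ring bonds, and all four change. At the transition state the reacting atoms form a ring of four atoms.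

What is open? I write it down as questions. Where on the path does the transition state lie? How far has each of the two breaking bonds come there? Do the bonds change in separate stages? How high is the barrier? I answer none of them yet. I walk the path.

Two conventions before I go. For every word on bonding, by bond order is meant the Wiberg bond order in the IAO basis. For what follows, energies are given in electronic energy at B3LYP-D3(BJ)/def2-SVP in the gas phase, unless something else is named, and a barrier is counted from the minimum at the reactant end of the path.

I set myself near the reactant end and look at the two bonds that have to break. In the calculation, at 2% of the stretch of the path in which the bonds change the electronic energy at B3LYP-D3(BJ)/def2-SVP in the gas phase is 9.0 kcal/mol above the minimum at the reactant end of the path, with C9-C7 at 1.53 Å (bond order 1.00), C8-O5 at 1.53 Å (0.92).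

Next I want the top of the path. I keep my eyes on the same two bonds. On its location, the transition state lies at 43% of the stretch of the path in which the bonds change. I look at the molecule there: at 43% of the stretch of the path in which the bonds change the electronic energy at B3LYP-D3(BJ)/def2-SVP in the gas phase is 76.3 kcal/mol above the minimum at the reactant end of the path, with C9-C7 at 1.79 Å (bond order 0.56), C8-O5 at 2.14 Å (0.12).

Which of the two breaking bonds has come further at that point? The computed bond orders say that at the transition state, C8-O5 is further along than C9-C7. I can pin each bond down on its own. C8-O5 reaches half of its change at 29% of the stretch of the path in which the bonds change. C9-C7 reaches half of its change at 45% of that stretch.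

How do I class the position of the saddle point? Judged by how far the bond changes have come, the transition state is late.

And the question of stages? Along the path the bonds change in one stage.

Now the height. The path itself has a barrier in electronic energy above the minimum at the reactant end of the path at B3LYP-D3(BJ)/def2-SVP in the gas phase that comes to 76.3 kcal/mol. A single-point energy on the same geometries yields a barrier in electronic energy above the minimum at the reactant end of the path at ωB97M-V/def2-TZVP//B3LYP-D3(BJ)/def2-SVP in the gas phase that comes to 75.6 kcal/mol.

One thing is left. I go on to the product end and check where the two fragments stand and what the energy is there. The computed path shows that at 100% of the stretch of the path in which the bonds change the electronic energy at B3LYP-D3(BJ)/def2-SVP in the gas phase is 32.9 kcal/mol above the minimum at the reactant end of the path, with C9-C7 at 2.49 Å (bond order 0.08), C8-O5 at 2.71 Å (0.02).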